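`[N-:2]=[N+:1]=[O:8].C/[CH:7]=[CH:5]/C1CCCC1`

Two bonds to make: O8-C5 and N2-C7. Nothing on the drawing is cut completely, and no atom leaves. The step as drawn is `[N-:2]=[N+:1]=[O:8].C/[CH:7]=[CH:5]/C1CCCC1>>C[C@H:7]1[N:2]=[N:1][O:8][C@@H:5]1C1CCCC1`. As drawn, from left to right, this step is a 1,3-dipolar cycloaddition of nitrous oxide to an alkene.

Reading the structures: the left partner is a chain of three atoms, N2, N1 and O8, with N1 in the middle, a formal plus on N1 and a formal minus on N2. The alkene carbons are C5 and C7. C5 carries the cyclopentyl ring and C7 carries the methyl group. So the chain spans the alkene: its oxygen end bonds to the ring-bearing carbon and its nitrogen end bonds to the methyl-bearing carbon. O8-N1 drops to a single bond. C5-C7 drops to a single bond. N2-N1 is drawn double in the product, and the formal charges are gone there. The product holds a new five-membered ring: C5, C7, N2, N1, O8.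

At the saddle point the reacting atoms form a ring of five atoms. That saddle point and the minima on both sides were optimised at B3LYP-D3(BJ)/def2-SVP. Every other level here is a single point on those geometries. Open questions: how high is the barrier, what is the reaction energy, and how far do both numbers differ from one level to the next?

Unless something else is named, barriers are counted from the separated molecules and given in electronic energy, in the gas phase, at B3LYP-D3(BJ)/def2-SVP. The calculation gives a barrier of 22.3 kcal/mol at B3LYP-D3(BJ)/def2-SVP in the gas phase, in electronic energy, above the separated molecules. Beside it stands a -10.0 kcal/mol reaction energy at B3LYP-D3(BJ)/def2-SVP in the gas phase, in electronic energy, between the separate, relaxed molecules of the two sides.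

Now the single points, one functional after another, and one basis set after another within each. What comes out with M06-2X/6-31G(d)? This step has a barrier of 25.3 kcal/mol at M06-2X/6-31G(d)//B3LYP-D3(BJ)/def2-SVP in the gas phase, in electronic energy, above the separated molecules. Written as a shift, with B3LYP-D3(BJ)/def2-SVP as the reference, M06-2X/6-31G(d)//B3LYP-D3(BJ)/def2-SVP gives a barrier, counted from the separated molecules, that is 3.0 kcal/mol higher, in electronic energy in the gas phase. For the two sides, the entry is a -20.3 kcal/mol reaction energy at M06-2X/6-31G(d)//B3LYP-D3(BJ)/def2-SVP in the gas phase, in electronic energy, between the separate, relaxed molecules of the two sides.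

And with M06-2X/def2-TZVP? Here the step has a barrier of 31.0 kcal/mol at M06-2X/def2-TZVP//B3LYP-D3(BJ)/def2-SVP in the gas phase, in electronic energy, above the separated molecules. As a shift, with B3LYP-D3(BJ)/def2-SVP as the reference, M06-2X/def2-TZVP//B3LYP-D3(BJ)/def2-SVP gives a barrier, counted from the separated molecules, that is 8.7 kcal/mol higher, in electronic energy in the gas phase. The two sides then stand at a -12.5 kcal/mol reaction energy at M06-2X/def2-TZVP//B3LYP-D3(BJ)/def2-SVP in the gas phase, in electronic energy, between the separate, relaxed molecules of the two sides.

What about PBE0-D3(BJ)/def2-TZVP? The step now shows a barrier of 25.7 kcal/mol at PBE0-D3(BJ)/def2-TZVP//B3LYP-D3(BJ)/def2-SVP in the gas phase, in electronic energy, above the separated molecules. In shift form, with B3LYP-D3(BJ)/def2-SVP as the reference, PBE0-D3(BJ)/def2-TZVP//B3LYP-D3(BJ)/def2-SVP gives a barrier, counted from the separated molecules, that is 3.4 kcal/mol higher, in electronic energy in the gas phase. Its entry for the two sides is a -12.7 kcal/mol reaction energy at PBE0-D3(BJ)/def2-TZVP//B3LYP-D3(BJ)/def2-SVP in the gas phase, in electronic energy, between the separate, relaxed molecules of the two sides.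

Next, ωB97X-D/def2-SVP: what does the step show? On those geometries the step has a barrier of 27.1 kcal/mol at ωB97X-D/def2-SVP//B3LYP-D3(BJ)/def2-SVP in the gas phase, in electronic energy, above the separated molecules. Noted as a shift, with B3LYP-D3(BJ)/def2-SVP as the reference, ωB97X-D/def2-SVP//B3LYP-D3(BJ)/def2-SVP gives a barrier, counted from the separated molecules, that is 4.8 kcal/mol higher, in electronic energy in the gas phase. For the two sides there is a -14.4 kcal/mol reaction energy at ωB97X-D/def2-SVP//B3LYP-D3(BJ)/def2-SVP in the gas phase, in electronic energy, between the separate, relaxed molecules of the two sides.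

Last, ωB97X-D/def2-TZVP: what are its numbers? On the same geometries the step shows a barrier of 30.9 kcal/mol at ωB97X-D/def2-TZVP//B3LYP-D3(BJ)/def2-SVP in the gas phase, in electronic energy, above the separated molecules. Its shift: with B3LYP-D3(BJ)/def2-SVP as the reference, ωB97X-D/def2-TZVP//B3LYP-D3(BJ)/def2-SVP gives a barrier, counted from the separated molecules, that is 8.6 kcal/mol higher, in electronic energy in the gas phase. The two sides close the list with a -10.5 kcal/mol reaction energy at ωB97X-D/def2-TZVP//B3LYP-D3(BJ)/def2-SVP in the gas phase, in electronic energy, between the separate, relaxed molecules of the two sides.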